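`Cl[C:1]1=[CH:7][CH:3]=[CH:4]C1.COC(=O)[CH:6]=[CH2:8]`

I start with the ring in which the bonds change. Six atoms make it up: C1, C7, C3 and C4 come from the diene `Cl[C:1]1=[CH:7][CH:3]=[CH:4]C1`, C6 and C8 from the alkene `[CH2:8]=[CH:6]C(=O)OC`. C1 bears the chlorine. C6 bears the ester group. C8 is the methylene end.

Now the bonds. C1-C6 forms. C4-C8 forms. C7-C3 rises to a double bond. C1-C7 drops to a single bond, C3-C4 drops to a single bond, and C6-C8 drops to a single bond. The product is the bicycle `COC(=O)[C@@H]1C[C@H]2C=C[C@]1(Cl)C2`. The saddle point is exo, with the diene s-cis.

That is one saddle point. How high is it? In which kind of energy do I quote it? From which zero do I count?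

I fix a convention before any number: barriers are counted from the separated molecules; unless something else is named they are given in electronic energy, in the gas phase, at ωB97M-V/def2-TZVP//B3LYP-D3(BJ)/def2-SVP.

With that set, the calculation finds a barrier in electronic energy above the separated molecules at ωB97M-V/def2-TZVP//B3LYP-D3(BJ)/def2-SVP in the gas phase that comes to 12.9 kcal/mol.

Next I walk through the kinds of energy, one at a time. Zero-point energy comes in, and I get a barrier in electronic energy with zero-point energy above the separated molecules at ωB97M-V/def2-TZVP//B3LYP-D3(BJ)/def2-SVP in the gas phase that comes to 14.8 kcal/mol. Enthalpy is the next stop, with a barrier in enthalpy above the separated molecules at ωB97M-V/def2-TZVP//B3LYP-D3(BJ)/def2-SVP in the gas phase that comes to 14.0 kcal/mol. Then free energy, where the computed value is a barrier in free energy (harmonic, 1 atm) above the separated molecules at ωB97M-V/def2-TZVP//B3LYP-D3(BJ)/def2-SVP in the gas phase that comes to 28.6 kcal/mol.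

What about the soft vibrations? In the treatment after Grimme, the entropy of each vibration is placed between that of a harmonic oscillator and that of a free rotor, the softer the vibration the closer to the rotor, while zero-point energy and enthalpy stay harmonic. With it, the same saddle point has a barrier in free energy (low modes after Grimme, 1 atm) above the separated molecules at ωB97M-V/def2-TZVP//B3LYP-D3(BJ)/def2-SVP in the gas phase that comes to 28.9 kcal/mol.

The standard state is still open. Changing it leaves me with a barrier in free energy (low modes after Grimme, 1 M) above the separated molecules at ωB97M-V/def2-TZVP//B3LYP-D3(BJ)/def2-SVP in the gas phase that comes to 27.0 kcal/mol.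

Now the other question, the zero. The two partners form a complex, and that complex is a starting point of its own. Back to the bare electronic energy: from there I read a barrier in electronic energy above the complex of the two partners at ωB97M-V/def2-TZVP//B3LYP-D3(BJ)/def2-SVP in the gas phase that comes to 18.5 kcal/mol. In free energy, the same zero yields a barrier in free energy (low modes after Grimme, 1 atm) above the complex of the two partners at ωB97M-V/def2-TZVP//B3LYP-D3(BJ)/def2-SVP in the gas phase that comes to 21.3 kcal/mol.

How far apart do the two zeros lie at the level of the geometry? There, counted from the complex of the two partners the barrier in electronic energy at B3LYP-D3(BJ)/def2-SVP in the gas phase is 8.5 kcal/mol higher than counted from the separated molecules. Keep basis-set superposition in mind: with a double-zeta basis, partners that sit close use each other's basis functions, so the complex and the saddle point both come out a few kcal/mol too low relative to the separated molecules.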